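`c1cncc([C:3]2=[CH:7][CH2:4][N:6]=[N:8][CH2:5]2)c1`

Two bonds have to break in this step: C5-N8 and C4-N6. The reactant `c1cncc([C:3]2=[CH:7][CH2:4][N:6]=[N:8][CH2:5]2)c1` is a six-membered ring of four carbons and two nitrogens, with a pyridyl group on C3. Opening the ring at those two bonds releases N6 and N8 as `[N:8]#[N:6]`, and N6-N8 rises to a triple bond. Among the carbons, C5-C3 rises to a double bond, C7-C4 rises to a double bond and C3-C7 drops to a single bond, which leaves the diene `[CH2:4]=[CH:7][C:3](=[CH2:5])c1cccnc1` with the pyridyl group on C3.

The saddle point of this step and the minima on both sides were optimised at B3LYP-D3(BJ)/def2-SVP in gas phase; every other level discussed here is a single point on those geometries. Two questions stand open. How high is the barrier to this loss of dinitrogen? And how far does that number differ from level to level on this one saddle point?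

Unless something else is named, an energy here is an electronic energy at B3LYP-D3(BJ)/def2-SVP in the gas phase, and a barrier is counted from the reactant at its lowest located minimum.

The comparison opens with one functional and a second basis set. In electronic energy in the gas phase, the change from B3LYP-D3(BJ)/def2-SVP to B3LYP-D3(BJ)/6-31G(d)//B3LYP-D3(BJ)/def2-SVP moves the barrier, counted from the reactant at its lowest located minimum, by 0.7 kcal/mol, which counts as about the same. The next level brings a new functional and a new basis set at once. In electronic energy in the gas phase, the change from B3LYP-D3(BJ)/def2-SVP to M06-2X/def2-TZVP//B3LYP-D3(BJ)/def2-SVP raises the barrier, counted from the reactant at its lowest located minimum, by 1.9 kcal/mol. The remaining level brings a new functional and keeps the basis set of the geometry's own level. In electronic energy in the gas phase, the change from B3LYP-D3(BJ)/def2-SVP to ωB97X-D/def2-SVP//B3LYP-D3(BJ)/def2-SVP raises the barrier, counted from the reactant at its lowest located minimum, by 5.7 kcal/mol.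

What, then, are the barriers themselves? With the saddle point and the minima on both sides kept as optimised at B3LYP-D3(BJ)/def2-SVP, the barrier in electronic energy above the reactant at its lowest located minimum in the gas phase comes to 10.0 kcal/mol at B3LYP-D3(BJ)/def2-SVP, 9.3 kcal/mol at B3LYP-D3(BJ)/6-31G(d), 11.8 kcal/mol at M06-2X/def2-TZVP and 15.7 kcal/mol at ωB97X-D/def2-SVP.

And the energy of the whole step, from the ring to the diene and dinitrogen? The step has a reaction energy in electronic energy between the separate, relaxed molecules of the two sides at B3LYP-D3(BJ)/def2-SVP in the gas phase that comes to -29.8 kcal/mol. Beside it stands a reaction energy in electronic energy between the separate, relaxed molecules of the two sides at B3LYP-D3(BJ)/6-31G(d)//B3LYP-D3(BJ)/def2-SVP in the gas phase that comes to -28.5 kcal/mol. The calculation also gives a reaction energy in electronic energy between the separate, relaxed molecules of the two sides at M06-2X/def2-TZVP//B3LYP-D3(BJ)/def2-SVP in the gas phase that comes to -36.2 kcal/mol. The last of the four is a reaction energy in electronic energy between the separate, relaxed molecules of the two sides at ωB97X-D/def2-SVP//B3LYP-D3(BJ)/def2-SVP in the gas phase that comes to -27.8 kcal/mol.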